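The groups at the reacting atoms can be read from the reaction as drawn: `N#C[C:7]1=[CH:9][CH:8]=[CH:1]C1.C[N:6]=[O:2]>>C[N:6]1[C@:7]2(C#N)C[C@@H:1]([CH:8]=[CH:9]2)[O:2]1`. The step drawn here, read from left to right, is a hetero-Diels-Alder reaction of a diene with a heterodienophile.

What is the diene? It is `N#C[C:7]1=[CH:9][CH:8]=[CH:1]C1`, a five-membered carbon ring with two double bonds, one between C7 and C9 and the other between C8 and C1. A single bond joins C9 and C8. The fifth ring atom is a methylene carbon, bonded to both C1 and C7.

What sits on the diene's ends? The four-carbon chain runs C7, C9, C8, C1, with C7 and C1 as its ends. C7 bears the cyano group and has no hydrogen. C1 bears one hydrogen, and so do C9 and C8.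

What is the heterodienophile? It is `C[N:6]=[O:2]`, with a double bond between N6 and O2. N6 bears a methyl group, and O2 bears no other group.

Which atoms meet, and which bonds change? The labels pair N6 with C7, the carbon that bears the cyano group, and O2 with C1. Two bonds form: C7-N6 and C1-O2. None of the drawn bonds breaks. C7-C9 drops to a single bond, C8-C1 drops to a single bond, and N6-O2 drops to a single bond. C9-C8 rises to a double bond. At the saddle point the reacting atoms form a ring of six atoms, and the shape is exo.

What is new in the product? `C[N:6]1[O:2][C@@H:1]2[CH:8]=[CH:9][C@@:7]1(C#N)C2` is a bridged bicycle in which a nitrogen-oxygen link spans C7 and C1. C7 now bears N6 beside its cyano group, and C1 bears O2 beside its hydrogen.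

Barriers from the separated molecules, in electronic energy, in the gas phase, on geometries optimised at B3LYP-D3(BJ)/def2-SVP. From M06-2X/def2-TZVP to ωB97M-V/def2-TZVP this step's barrier goes from 23.9 kcal/mol to 23.1 kcal/mol: by -0.8 kcal/mol. That move has a median of -0.2 kcal/mol in its class (638 steps computed alike) and runs from -1.2 kcal/mol to +0.8 kcal/mol in eight of ten: this step lies inside that span. Between M06-2X/def2-TZVP and ωB97M-V/def2-TZVP the class's median move is small, -0.2 kcal/mol: on a next step of this class computed alike it is the allowance that counts: 1.0 kcal/mol around the barrier at M06-2X/def2-TZVP with the median added, as in eight of ten or more of these steps. For this step too the sum came within the allowance: 23.7 kcal/mol, 0.6 kcal/mol from its barrier at ωB97M-V/def2-TZVP.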